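The bonds that have to be made and broken in this step carry the atom labels of the reaction `C/[N:7]=[N+:5](\C)[N-:9]C(=O)C(F)(F)F.C/[CH:4]=[CH:3]/C>>C[N:7]1[N:5](C)[N:9](C(=O)C(F)(F)F)[C@@H:3](C)[C@@H:4]1C`. As drawn, from left to right, this step is a 1,3-dipolar cycloaddition of an azimine to an alkene. Two bonds form, N7-C4 and N9-C3, and each joins a nitrogen atom to a carbon atom. No bond breaks outright. N7-N5 drops to a single bond, and C4-C3 drops to a single bond. The azimine `C/[N:7]=[N+:5](\C)[N-:9]C(=O)C(F)(F)F` is an open chain of three nitrogen atoms, N7, N5 and N9. N7 carries a methyl group and is doubly bonded to N5. N5, the central atom of the chain, carries another methyl group and the formal positive charge, and a single bond joins it to N9. N9 carries the formal negative charge and a trifluoroacetyl group. The carbonyl carbon of that group is bonded to N9 on one side and to a trifluoromethyl group on the other. N7 and N9, the two ends of the chain, are the nitrogen atoms that take on new partners; N5 takes on none. The alkene `C/[CH:4]=[CH:3]/C` is a chain of four carbon atoms. Its two inner carbon atoms, C3 and C4, share the double bond, and each carries one hydrogen atom and one methyl group. As drawn, the two methyl groups stand trans across C4-C3. N7 meets C4, and N9 meets C3. The product `C[C@H]1[C@H](C)N(C(=O)C(F)(F)F)N(C)N1C` holds a new five-membered ring of three nitrogen atoms and two carbon atoms, and it carries no formal charges. On geometries from B3LYP-D3(BJ)/def2-SVP throughout: electronic energies in the gas phase, with barriers from the separated molecules. Between M06-2X/def2-TZVP and ωB97M-V/def2-TZVP this step's barrier moves by -0.7 kcal/mol: from 15.4 kcal/mol to 14.7 kcal/mol. The class's own record, 162 steps computed alike: a median move of -0.6 kcal/mol, eight of ten from -1.4 kcal/mol to +0.2 kcal/mol: this step lies inside that span. A next step of this class computed alike: its barrier at M06-2X/def2-TZVP plus the class's median, give or take 0.8 kcal/mol, is what to expect at ωB97M-V/def2-TZVP: it held in eight of ten or more of these steps. On this step itself 15.4 kcal/mol with the median added gives 14.8 kcal/mol, 0.1 kcal/mol from the 14.7 kcal/mol at ωB97M-V/def2-TZVP: within that allowance; taken as it is, the barrier at M06-2X/def2-TZVP misses that at ωB97M-V/def2-TZVP by 0.7 kcal/mol; this step is itself among the 162 steps counted.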